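`[cH:2]1cc(C#N)[n:4]([CH3:6])[c:1]1-[c:7]1[c:5]([C:9]#N)cc(c[cH:8]1)NS(CC)(=O)=O`

The bond C1-C7 is what moves. It joins C1 of a five-membered ring to C7 of a six-membered ring. No bond forms or breaks here. Start and end are drawn alike. I put the drawing down first.

`[cH:2]1cc(C#N)[n:4]([CH3:6])[c:1]1-[c:7]1[c:5]([C:9]#N)cc(c[cH:8]1)NS(CC)(=O)=O`

The step is a turn around the bond between two aromatic rings, through the plane. I see a second cyano group on the five-membered ring, on the atom bonded to N4. I see an ethylsulfonyl amino group on the ring atom opposite C7. I set both aside and take the atoms around C1-C7 in turn. Of the four atoms beside the axis, C5 bears a cyano group, C8 bears a hydrogen, N4 bears a methyl group and C2 bears a hydrogen. In the flat form N4 lines up with C8, and C2 with C5. OrbMol v2 (a neural network potential) supplied energies and coordinates.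

The forecaster judged the methyl group on N4 the largest of the contacts around the moving bond. It sat near the axis and, in the forecaster's view, kept the rings well twisted, while the cyano group on C5 added steric and electrostatic repulsion towards the methyl side. Conjugation between the electron-rich five-membered ring and the electron-poor six-membered ring, the forecaster reasoned, resisted a fully perpendicular shape, and that set a strong but limited twist at the minimum. The forecaster took this flat form as the easier of the two planar passages, with the methyl group meeting only H8 and with H2 meeting the cyano carbon C9. The outward splay of the five-membered ring relieved both contacts, it judged. The clash of methyl and hydrogen cost the main share, the hydrogen against the linear cyano group added a little, and a weak attraction between H2 and that group took part of it back. Regained conjugation and angle bending helped further, and the forecaster settled on a modest barrier.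

Now I turn to the calculation. The potential imitates ωB97M-V with def2-TZVPD. I follow the rings from end to end. The twist about C1-C7 moves from about 50° through 0° at the top to about 50°. On the twist at the start the forecaster offered 58°, which is about 8° too wide. At the top the torsion angle N4-C1-C7-C5 comes to 180°. I check the bond and one angle next. At the outset C1-C7 is 1.47 Å, at the top 1.48 Å, at the finish 1.47 Å. At the top the angle C1-C7-C5 comes to 122°; it is 121° at the outset and 121° at the finish. Then I check the pairs of atoms. Where N4 passes C8, the nearest approach is H6···H8 at 2.01 Å. Where C2 passes C5, H2···C9 closes to 2.26 Å at the top. Now I come to the energy. Barriers start from the starting form, as gas-phase electronic energy. The path crosses a saddle point 6.4 kcal/mol above the start. The path started from one initial conformer. The guess of 5.5 kcal/mol for the barrier proved 0.9 kcal/mol too low. The end minus the start comes to 0.1 kcal/mol, and the two count as level. Only this passage was computed, not the one that brings N4 past C5.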